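The bonds that have to be made and broken are named by the atom labels of the reaction as drawn: `COC(=O)[C:8]1=[C:4](C2OCCO2)[O:6][C:7](=[O:1])[C:10]1=[O:3]>>COC(=O)[C:8]([C:4](C1OCCO1)=[O:6])=[C:10]=[O:3].[C-:7]#[O+:1]`. The step drawn here, read from left to right, is a loss of carbon monoxide from a furan-2,3-dione to an alpha-oxoketene. Two bonds break, O6-C7 and C7-C10, and no bond forms between atoms that are unbonded in the reactant.

The reactant, `COC(=O)[C:8]1=[C:4](C2OCCO2)[O:6][C:7](=[O:1])[C:10]1=[O:3]`, has a five-membered ring of C8, C4, O6, C7 and C10, with O6 as its one ring oxygen. A double bond joins C8 and C4. C7 carries O1 as a carbonyl group and is bonded to O6, which makes it the lactone carbon of the ring. C10 carries O3 as a ketone carbonyl group and is bonded to C8. The two carbonyl carbons are neighbours, joined by C7-C10. Outside the ring, C8 bears a methyl ester group, and C4 bears a dioxolane ring, attached through the carbon that lies between that ring's two oxygens. As drawn, neither of these two groups has a bond that changes.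

C7 leaves with O1 as carbon monoxide, `[C-:7]#[O+:1]`, drawn with a triple bond, a formal negative charge on C7 and a formal positive charge on O1. The ring is open in the other product, `COC(=O)[C:8](=[C:10]=[O:3])[C:4](=[O:6])C1OCCO1`. O6-C4 rises to a double bond, C8-C4 drops to a single bond, and C10-C8 rises to a double bond. C10-O3 is drawn double on both sides, and C8, C10 and O3 make up the ketene unit.

Barriers from the reactant at its lowest located minimum, in electronic energy, in the gas phase, on geometries optimised at B3LYP-D3(BJ)/def2-SVP. Between B3LYP-D3(BJ)/def2-SVP and ωB97M-V/def2-TZVP this step's barrier moves by -0.3 kcal/mol: from 27.4 kcal/mol to 27.1 kcal/mol. Eight of ten of the 219 steps of its class computed alike show a move between -2.4 kcal/mol and +0.3 kcal/mol, with a median of -0.5 kcal/mol: this step lies inside that span. A small median move, -0.5 kcal/mol: on a next step of this class computed alike allow for 1.9 kcal/mol around the barrier at B3LYP-D3(BJ)/def2-SVP with the median added: so near the sum came to the barrier at ωB97M-V/def2-TZVP in eight of ten or more of these steps. This step's own sum, 26.9 kcal/mol, misses its barrier at ωB97M-V/def2-TZVP by 0.2 kcal/mol: within the allowance.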